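How high is the barrier of this step, and how far does that number differ from one level of theory to another?

Begin with the ring of atoms in which the bonds change, and read it off the reaction as drawn: `CCC/[CH:8]=[CH:4]/[CH2:3][O:9][C:1](SC)=[S:6]>>CCC[C@H:8]([CH:4]=[CH2:3])[S:6][C:1](SC)=[O:9]`. Six labelled atoms matter here; go round them in the order C1, S6, C8, C4, C3, O9. At the saddle point these reacting atoms form a ring of six, and its shape is a boat.

Now look at each side of the arrow. On the left, C1 is double-bonded to S6 and single-bonded to O9. O9 is joined to C3, C3 to C4, and C4 is double-bonded to C8, which carries the propyl chain. On the right, S6 is joined to C8, C1 is double-bonded to O9, and C3 and C4 share the double bond. So S6-C8 forms and O9-C3 breaks. C1-O9 rises to a double bond, and so does C3-C4. S6-C1 drops to a single bond, and so does C4-C8. The step drawn here, read from left to right, is a [3,3] rearrangement of an O-allylic thiono compound to the S-allylic thiolo compound, drawn as one step.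

The saddle point and the minima on both sides were optimised at B3LYP-D3(BJ)/def2-SVP, and each of the other levels is a single point on those geometries. Three questions are open. How high is the saddle point above the reactant? What does each of the other levels do to that number? And what becomes of the reaction energy from level to level?

For everything that comes now, unless the sentence names something else, read every energy as electronic energy at B3LYP-D3(BJ)/def2-SVP in the gas phase and every barrier as measured from the reactant at its lowest located minimum.

Take the shifts before the barriers, beginning with the level that differs from the geometry's own in its basis set alone: going from B3LYP-D3(BJ)/def2-SVP to B3LYP-D3(BJ)/def2-TZVP//B3LYP-D3(BJ)/def2-SVP, in electronic energy in the gas phase, lowers the barrier, counted from the reactant at its lowest located minimum, by 1.6 kcal/mol. Next comes a new functional on the original basis set: going from B3LYP-D3(BJ)/def2-SVP to PBE0-D3(BJ)/def2-SVP//B3LYP-D3(BJ)/def2-SVP, in electronic energy in the gas phase, raises the barrier, counted from the reactant at its lowest located minimum, by 3.4 kcal/mol. Keep that functional and change the basis set as well: going from B3LYP-D3(BJ)/def2-SVP to PBE0-D3(BJ)/def2-TZVP//B3LYP-D3(BJ)/def2-SVP, in electronic energy in the gas phase, raises the barrier, counted from the reactant at its lowest located minimum, by 2.3 kcal/mol. The remaining level differs from the geometry's own in both functional and basis set: going from B3LYP-D3(BJ)/def2-SVP to M06-2X/6-311+G(d,p)//B3LYP-D3(BJ)/def2-SVP, in electronic energy in the gas phase, raises the barrier, counted from the reactant at its lowest located minimum, by 5.6 kcal/mol.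

Now the barriers themselves, in the same order of levels. The geometry's own level places the saddle point at a 24.5 kcal/mol barrier in electronic energy above the reactant at its lowest located minimum at B3LYP-D3(BJ)/def2-SVP in the gas phase. Then comes a 22.9 kcal/mol barrier in electronic energy above the reactant at its lowest located minimum at B3LYP-D3(BJ)/def2-TZVP//B3LYP-D3(BJ)/def2-SVP in the gas phase. The third level gives a 27.9 kcal/mol barrier in electronic energy above the reactant at its lowest located minimum at PBE0-D3(BJ)/def2-SVP//B3LYP-D3(BJ)/def2-SVP in the gas phase. The fourth gives a 26.8 kcal/mol barrier in electronic energy above the reactant at its lowest located minimum at PBE0-D3(BJ)/def2-TZVP//B3LYP-D3(BJ)/def2-SVP in the gas phase. The remaining level gives a 30.1 kcal/mol barrier in electronic energy above the reactant at its lowest located minimum at M06-2X/6-311+G(d,p)//B3LYP-D3(BJ)/def2-SVP in the gas phase.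

That leaves the two ends of the step, taken in the same order. The geometry's own level has a reaction energy of -11.0 kcal/mol in electronic energy between the reactant and the product, each at its lowest located minimum at B3LYP-D3(BJ)/def2-SVP in the gas phase. Then comes a reaction energy of -13.0 kcal/mol in electronic energy between the reactant and the product, each at its lowest located minimum at B3LYP-D3(BJ)/def2-TZVP//B3LYP-D3(BJ)/def2-SVP in the gas phase. The third level gives a reaction energy of -11.0 kcal/mol in electronic energy between the reactant and the product, each at its lowest located minimum at PBE0-D3(BJ)/def2-SVP//B3LYP-D3(BJ)/def2-SVP in the gas phase. The fourth gives a reaction energy of -12.8 kcal/mol in electronic energy between the reactant and the product, each at its lowest located minimum at PBE0-D3(BJ)/def2-TZVP//B3LYP-D3(BJ)/def2-SVP in the gas phase. The remaining level gives a reaction energy of -11.6 kcal/mol in electronic energy between the reactant and the product, each at its lowest located minimum at M06-2X/6-311+G(d,p)//B3LYP-D3(BJ)/def2-SVP in the gas phase.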